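`C[C@:8]1(c2ccccn2)[CH2:2][O:3][C:4]1=O`

Notes to self on this lactone. C8 carries a methyl group and a pyridyl ring, and it is bonded to the carbonyl carbon C4. Its other ring neighbour is the methylene carbon C2, and O3 links C2 to C4, which closes a four-membered ring.

The step as drawn: `C[C@:8]1(c2ccccn2)[CH2:2][O:3][C:4]1=O>>C[C:8](c1ccccn1)=[C:4]=O.[CH2:2]=[O:3]`.

Reading across the arrow, C8-C2 and O3-C4 break, and these two bonds lie opposite each other in the ring. C8-C4 rises to a double bond, and C2-O3 rises to a double bond. The methyl group and the pyridyl ring stay on C8.

The step drawn here, read from left to right, is a [2+2] cycloreversion of a beta-lactone to a ketene and a carbonyl compound.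

How high should this be, going only by the structures? The forecaster reasoned, mistakenly, that nothing in the structure would offer a polar or pericyclic shortcut, when in fact a cycloreversion to a ketene has a thermally allowed concerted path. From that mistaken premise, it judged that a concerted cleavage would be electronically disfavored and would need a very stretched geometry. The forecaster expected the pyridyl ring on C8 to lower the barrier somewhat. The forecaster also reasoned that two single bonds would be traded for two pi bonds. It concluded that opening the ring would not pay for that trade, so the step should be clearly uphill. The forecaster expected the saddle point to sit above the products.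

Now for actual numbers. For everything below, the level is ωB97M-V/def2-TZVP//B3LYP-D3(BJ)/def2-SVP in the gas phase and the energies are given in electronic energy, unless something else is named; a barrier is counted from the reactant at its lowest located minimum.

The calculation gives this ring opening a barrier in electronic energy above the reactant at its lowest located minimum at ωB97M-V/def2-TZVP//B3LYP-D3(BJ)/def2-SVP in the gas phase that comes to 63.2 kcal/mol.

The blind forecast of 57.0 kcal/mol for the barrier in electronic energy above the reactant at its lowest located minimum at ωB97M-V/def2-TZVP//B3LYP-D3(BJ)/def2-SVP in the gas phase was 6.2 kcal/mol too low.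

Next question: what happens to that number on the same geometries at other levels?

With the saddle point and the minima on both sides kept as optimised at B3LYP-D3(BJ)/def2-SVP, the barrier in electronic energy above the reactant at its lowest located minimum in the gas phase comes to 57.2 kcal/mol at B3LYP-D3(BJ)/def2-SVP, 54.7 kcal/mol at B3LYP-D3(BJ)/def2-TZVP, 63.5 kcal/mol at PBE0-D3(BJ)/def2-SVP, 67.2 kcal/mol at ωB97X-D/def2-SVP and 63.2 kcal/mol at ωB97M-V/def2-TZVP.

Taking the shifts one at a time, in electronic energy in the gas phase, the change from B3LYP-D3(BJ)/def2-SVP to B3LYP-D3(BJ)/def2-TZVP//B3LYP-D3(BJ)/def2-SVP lowers the barrier, counted from the reactant at its lowest located minimum, by 2.4 kcal/mol.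

Next, in electronic energy in the gas phase, the change from B3LYP-D3(BJ)/def2-SVP to PBE0-D3(BJ)/def2-SVP//B3LYP-D3(BJ)/def2-SVP raises the barrier, counted from the reactant at its lowest located minimum, by 6.3 kcal/mol.

And for the third one, in electronic energy in the gas phase, the change from B3LYP-D3(BJ)/def2-SVP to ωB97X-D/def2-SVP//B3LYP-D3(BJ)/def2-SVP raises the barrier, counted from the reactant at its lowest located minimum, by 10.0 kcal/mol.

Now where the step leads: the blind forecast of 24.0 kcal/mol for the reaction energy in electronic energy between the separate, relaxed molecules of the two sides at ωB97M-V/def2-TZVP//B3LYP-D3(BJ)/def2-SVP in the gas phase was 12.4 kcal/mol too low.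

For the two fragments, the calculation reports a reaction energy of 36.4 kcal/mol in electronic energy between the separate, relaxed molecules of the two sides at ωB97M-V/def2-TZVP//B3LYP-D3(BJ)/def2-SVP in the gas phase.

Next comes a reaction energy of 33.5 kcal/mol in electronic energy between the minima at the two ends of the path at ωB97M-V/def2-TZVP//B3LYP-D3(BJ)/def2-SVP in the gas phase.

The last entry in my notes is a reaction energy of 29.5 kcal/mol in electronic energy between the minima at the two ends of the path at B3LYP-D3(BJ)/def2-SVP in the gas phase.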